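Student: How high is the barrier when `O=C1OC(O)C1=O` splits into `O=C=CO` and `O=C=O`, and what does the transition state look like?

Let me start with what a forecaster had in hand when asked this same question, and what it lacked. It had the drawn structures, the list of bonds that change, the method and the medium. It had no energy, no distance and no bond order from any calculation. So its answer is pure reasoning from the drawing, and we can go through it and then set the computed values beside it, item by item.

The drawing itself is simple to read. With labels the reactant is `O=[C:8]1[O:2][CH:3](O)[C:4]1=O`. It is a ring of four atoms: C8, O2, C3 and C4. C8 and C4 each carry an oxygen outside the ring, and C3 carries a hydrogen and a hydroxyl group. For the products to appear, C8-C4 breaks and C3-O2 breaks. C8 and O2 leave as one fragment, C3 and C4 stay joined as the other, and no new bond forms between the two fragments.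

Now the forecast. The forecaster reasoned that both ring bonds would go in a single event but unevenly. It expected the carbon-oxygen ring bond to stretch ahead of the other, since the hydroxyl group on C3 should steady the positive character building up there. The forecaster thought that O2 would meanwhile become part of a carboxylate-like unit with C8. The bond between the two carbonyl carbons was expected to trail and to be stretched only a little at the top of the barrier, while the carbon-oxygen distance should already be long. On the energy side, the forecaster argued that the second ring carbonyl would destabilise the reactant, that the hydroxyl group would help the leading cleavage, and that the products should be very stable. It therefore expected the climb to be easier than for a plain ring ester of this size giving up the same small molecule. With one bond advanced and the other only starting, the forecaster judged that the transition state would be central.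

Let us turn to the calculation, beginning with geometry. The reacting atoms form a ring of four atoms at the saddle point, which is characterised by a single imaginary frequency of 745i cm-1. Take the carbon-carbon bond. The optimised structures have C8-C4 measuring 1.56 Å at the reactant end of the path and C8-C4 measuring 1.74 Å at the transition state. On this distance, the forecast of 1.72 Å for C8-C4 came out 0.02 Å too short, which counts as a hit. The ring bond to oxygen comes next: the path starts with C3-O2 measuring 1.47 Å at the reactant end of the path, and the saddle point has C3-O2 measuring 2.44 Å at the transition state. The forecast of 2.05 Å for C3-O2 came out 0.39 Å too short.

Distances say how the atoms stand; the energy says what it costs to bring them there. A word on conventions: what follows is electronic energy at B3LYP-D3(BJ)/def2-SVP in the gas phase wherever nothing else is named, with each barrier counted from the minimum at the reactant end of the path. The calculation finds a 41.7 kcal/mol barrier in electronic energy above the minimum at the reactant end of the path at B3LYP-D3(BJ)/def2-SVP in the gas phase. For that quantity, the blind forecast of 28.0 kcal/mol for the barrier in electronic energy above the minimum at the reactant end of the path at B3LYP-D3(BJ)/def2-SVP in the gas phase came out 13.7 kcal/mol too low. Across the whole step the same calculation yields a reaction energy in electronic energy between the minima at the two ends of the path at B3LYP-D3(BJ)/def2-SVP in the gas phase that comes to -7.0 kcal/mol.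

What remains of your question is where on the path the saddle point lies, and bond orders speak to that. Here the bond orders are of Wiberg's kind, in the IAO basis and the charges are IAO charges. The saddle point shows a bond order of 0.58 for C8-C4 at the transition state and a bond order of 0.08 for C3-O2. Expressed as progress, C8-C4 stands at 32% of its change in bond order, and C3-O2 stands at 90% of its change in bond order. The two bonds that stay inside the fragments show a bond order of 1.08 for C3-C4 and a bond order of 1.54 for C8-O2. The calculation also reports that on average the two breaking bonds stand at 61% of their change in bond order. Concerning the place of the saddle point on the path, the blind forecast that the transition state would be central does not hold: the transition state is late.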